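Could you take me through this step, from the left side of the reaction to the right?

Gladly, and we will take it slowly. We begin at the reactant end of the path, with the reaction as drawn: `O=C1CC[N+:8](=[CH2:9])[N-:5]1.CC(=O)N[C:3](C)=[CH2:4]>>CC(=O)N[C@@:3]1(C)[CH2:9][N:8]2CCC(=O)[N:5]2[CH2:4]1`. The step drawn here, read from left to right, is a 1,3-dipolar cycloaddition of an azomethine imine to an alkene.

Look at the left side. One partner, `[CH2:9]=[N+:8]1CCC(=O)[N-:5]1`, is a five-membered ring that holds a carbonyl group and two neighbouring nitrogens. The ring nitrogen N8 carries the positive formal charge and a double bond to the methylene carbon C9. Its neighbour N5 carries the negative formal charge and is also bonded to the carbonyl carbon. The other partner, `[CH2:4]=[C:3](C)NC(C)=O`, is an open chain with one carbon-carbon double bond, C3-C4. C3 bears a methyl group and the amide nitrogen, and C4 is a methylene end with two hydrogens.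

Now read the right side. The product, `CC(=O)N[C@@:3]1(C)[CH2:9][N:8]2CCC(=O)[N:5]2[CH2:4]1`, has two five-membered rings that share the nitrogen-nitrogen bond. C9 is bonded there to both N8 and C3, and C4 to both C3 and N5. Comparing the two sides, two bonds form: C9-C3 and N5-C4. C9-N8 drops to a single bond, and C3-C4 drops to a single bond. The formal charges on N8 and N5 are gone, and C3 has become a stereocentre as drawn. The ring's carbonyl group and the amide group are drawn alike on both sides.

That much the drawings tell us. The path between them comes from the calculation, and two conventions go with it. From here on, unless the sentence names something else, read every energy as electronic energy at B3LYP-D3(BJ)/def2-SVP in the gas phase and every barrier as measured from the complex of the two partners. Bond orders are Wiberg bond orders in the IAO basis and charges are IAO charges. The path runs in one stage.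

Keep your eye on the top of the climb. Where does the transition state lie? 49% of the stretch of the path in which the bonds change lies before the transition state. As for how that position is graded, early or late is judged here by the bond orders: on average the two forming bonds have come 39% of their way at the transition state (early under 40%, late over 60%), which makes it early; the place on the way, in per cent of the stretch, is a second measure.

And how high is the climb to it? The calculation gives a barrier of 18.4 kcal/mol at B3LYP-D3(BJ)/def2-SVP in the gas phase, in electronic energy, above the complex of the two partners. Beside that value stands a barrier of 20.8 kcal/mol at ωB97M-V/def2-TZVP//B3LYP-D3(BJ)/def2-SVP in the gas phase, in electronic energy, above the complex of the two partners.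

Now to the atoms themselves. How far apart do C9 and C3 stand near the top, and N5 and C4, and what are the bond orders of C9-C3 and N5-C4 there? At 50% of the stretch of the path in which the bonds change, the electronic energy at B3LYP-D3(BJ)/def2-SVP in the gas phase is 18.3 kcal/mol above the complex of the two partners, with C9-C3 at 2.14 Å (bond order 0.42), N5-C4 at 2.15 Å (0.37).

And where do C9-C3 and N5-C4 stand at the far edge of the stretch? At 99% of that stretch the energy is -14.8 kcal/mol, with C9-C3 at 1.59 Å (bond order 0.93), N5-C4 at 1.58 Å (0.91). The point at 99% of that stretch is not the path's end: its energy stands 15.1 kcal/mol above the minimum at the product end of the path. The step as drawn comes with a reaction energy of -29.9 kcal/mol at B3LYP-D3(BJ)/def2-SVP in the gas phase, in electronic energy, between the minima at the two ends of the path.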